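The groups on and next to the reacting atoms can be read off the reaction as drawn: `N#Cc1ccc([C@@:2]2(C(F)(F)F)[CH2:7][C:1](=O)[O:9]2)cc1>>N#Cc1ccc([C:2](C(F)(F)F)=[O:9])cc1.O=[C:1]=[CH2:7]`. The step drawn here, read from left to right, is a [2+2] cycloreversion of a beta-lactone to a ketene and a carbonyl compound.

What is the core of the reactant? It is a four-membered lactone ring, and going round it one meets C1, C7, C2 and O9. C1 is the carbonyl carbon: it bears the oxygen outside the ring and is joined to the ring oxygen O9 and to C7. C7 is a methylene carbon with two hydrogens, and it stands between C1 and C2.

What sits on C2? This quaternary ring carbon bears no hydrogen. Besides its ring bonds to C7 and O9, it carries a trifluoromethyl group and a phenyl ring, and that phenyl ring has a cyano group para to C2. The four groups on C2 all differ, and the reactant is drawn as one enantiomer with C2 as its stereocentre.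

Which bonds change? Two ring bonds break, C7-C2 and O9-C1, and these two share no atom. The two remaining ring bonds stay in place: C7-C1 rises to a double bond, and C2-O9 rises to a double bond. The trifluoromethyl group, the phenyl ring and the cyano group take part in none of these changes.

What is new in the products? The ring is gone, and two molecules stand in its place. In the ketene `[CH2:7]=[C:1]=O`, C1 now bears a double bond to C7 beside its carbonyl oxygen. In the carbonyl compound `N#Cc1ccc([C:2](=[O:9])C(F)(F)F)cc1`, C2 now bears a double bond to O9 and is no longer a stereocentre.

The geometries come from B3LYP-D3(BJ)/def2-SVP; the barriers, electronic energies in the gas phase, count from the reactant at its lowest located minimum. This step's barrier is 52.9 kcal/mol at B3LYP-D3(BJ)/def2-SVP and 57.7 kcal/mol at ωB97M-V/def2-TZVP: it moves by +4.8 kcal/mol. In its class, 161 steps computed alike, the same change comes to +5.4 kcal/mol in the median and to between +3.5 kcal/mol and +7.9 kcal/mol in eight of ten: this step lies inside that span. What to allow for on a next step of this class computed alike: 2.5 kcal/mol around the barrier at B3LYP-D3(BJ)/def2-SVP with the class's median added, as in eight of ten or more of these steps. For this step too the sum came within the allowance: 58.3 kcal/mol, 0.6 kcal/mol from its barrier at ωB97M-V/def2-TZVP.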